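`[N-:7]=[N+:3]=[O:9].c1cc([C:2]#[CH:5])ccn1`

O9-C2 and N7-C5 are the bonds to be made in `[N-:7]=[N+:3]=[O:9].c1cc([C:2]#[CH:5])ccn1>>c1cc(-[c:2]2[o:9][n:3][n:7][cH:5]2)ccn1`; what else changes, and what barrier does the step have?

The step drawn here, read from left to right, is a 1,3-dipolar cycloaddition of nitrous oxide to an alkyne.

Let us read the two molecules from the drawing. Nitrous oxide is a chain of three atoms: N7 is the terminal nitrogen with a formal negative charge, N3 is the central nitrogen with a formal positive charge, and O9 is the terminal oxygen, with N3 double-bonded to each end. The alkyne carries a pyridine ring: C2 is the inner alkyne carbon, joined to the ring carbon across from the ring nitrogen, and C5 is the terminal alkyne carbon, which bears one hydrogen. Each end of the chain takes one alkyne carbon: the oxygen end, O9, bonds to C2, and the nitrogen end, N7, bonds to C5. Two bonds form and no bond breaks outright. O9-N3 drops to a single bond, and the C2-C5 triple bond becomes a double bond. New in the product is a five-membered ring, in which C2 bears O9 and the pyridine ring, and C5 bears N7 and its hydrogen.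

Gas phase, electronic energies, barriers from the separated molecules; the geometries come from B3LYP-D3(BJ)/def2-SVP. From B3LYP-D3(BJ)/def2-SVP to B3LYP-D3(BJ)/def2-TZVP this step's barrier goes from 23.5 kcal/mol to 26.8 kcal/mol: by +3.3 kcal/mol. The moves of 119 steps computed alike in its class have the median +3.2 kcal/mol; the middle eight tenths reach from +2.9 kcal/mol to +3.5 kcal/mol: this step lies inside that span. What to allow for on a next step of this class computed alike: 0.3 kcal/mol around the barrier at B3LYP-D3(BJ)/def2-SVP with the class's median added, as in eight of ten or more of these steps. Left as they are, this step's two barriers are 3.3 kcal/mol apart; the sum with the median, 26.7 kcal/mol, is 0.1 kcal/mol off, within the allowance. This step belongs to the 119 steps counted.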